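`CC(=O)/[CH:8]=[N+:5](/C)[O-:9].COB(OC)[CH:3]=[CH2:2]`

Five atoms make up the ring in which the bonds change: C8, N5 and O9 from the nitrone, C2 and C3 from the alkene. The reaction as drawn is `CC(=O)/[CH:8]=[N+:5](/C)[O-:9].COB(OC)[CH:3]=[CH2:2]>>COB(OC)[C@@H:3]1[O:9][N:5](C)[C@@H:8](C(C)=O)[CH2:2]1`. As drawn, from left to right, this step is a 1,3-dipolar cycloaddition of a nitrone to an alkene.

Reading the left side, C8 carries an acetyl group, a hydrogen and a double bond to N5. N5 carries a methyl group and the formal positive charge, and O9, bonded to N5 alone, carries the formal negative charge. In the alkene, C3 carries the dimethoxyboryl group and a double bond to C2, and C2 is a methylene end. On the right side those formal charges are gone. C8 is joined to C2 and O9 is joined to C3, so the atoms close up into a saturated ring with O9 and N5 still side by side. The acetyl group stays on C8, the methyl group stays on N5, and the dimethoxyboryl group stays on C3.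

Two bonds form, C8-C2 and O9-C3. C8-N5 drops to a single bond, and C2-C3 drops to a single bond. The transition state in the calculation is endo with respect to the dimethoxyboryl group, and it is s-trans at the carbonyl group on C8.

Bond orders are Wiberg bond orders in the IAO basis. Unless something else is named, an energy here is an electronic energy at B3LYP-D3(BJ)/def2-SVP in the gas phase and a barrier is counted from the complex of the two partners.

The pairs to watch are C8 with C2 and O9 with C3. 27% into the stretch of the path in which the bonds change, the electronic energy at B3LYP-D3(BJ)/def2-SVP in the gas phase stands at 9.6 kcal/mol above the complex of the two partners; C8-C2 is 2.35 Å long (bond order 0.19), O9-C3 is 2.37 Å long (0.14).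

Where does the transition state lie? The transition state comes at 49% of the stretch of the path in which the bonds change.

How far have the bond changes come by then? Judged by how far the bond changes have come at the transition state, 41% on average (under 40% early, over 60% late), the transition state is central; the per cent of the stretch says where it lies on the way, which is another measure.

How high is the barrier? The calculation gives a 13.4 kcal/mol barrier above the complex of the two partners, in electronic energy at B3LYP-D3(BJ)/def2-SVP in the gas phase. Beside it stands a 15.9 kcal/mol barrier above the complex of the two partners, in electronic energy at ωB97M-V/def2-TZVP//B3LYP-D3(BJ)/def2-SVP in the gas phase. The path runs in one stage.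

Back to C8-C2 and O9-C3. 76% into the stretch of the path in which the bonds change, the electronic energy at B3LYP-D3(BJ)/def2-SVP in the gas phase stands at 3.8 kcal/mol above the complex of the two partners; C8-C2 is 1.68 Å long (bond order 0.84), O9-C3 is 1.93 Å long (0.60). From the point at 76% of that stretch the energy has 19.1 kcal/mol yet to fall to the minimum at the product end of the path. Over the step as drawn, the calculation finds a reaction energy that comes to -15.3 kcal/mol between the minima at the two ends of the path, in electronic energy at B3LYP-D3(BJ)/def2-SVP in the gas phase.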